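Here is today's problem. Take the reaction `N=[C:2]=[CH2:7].C=[CH:5][C:3](C)(N)[OH:1]>>[H]/N=[C:2](/[CH3:7])[CH:5]=C.C[C:3](N)=[O:1]`, in which `C=C=N` and `C=CC(C)(N)O` give `[H]/N=C(/C)C=C` and `CC(N)=O`. How high is the barrier, and what is the reaction energy? The answer is wanted in the following convention. Bond orders (Wiberg, IAO basis) and IAO charges are ours, at B3LYP-D3(BJ)/def2-SVP on the geometries of the RGD1 data set. The saddle point and the energies are that set's own: electronic energies at B3LYP-D3/TZVP in the gas phase, each side as the set optimised it, each molecule on its own. The set assigned the saddle point to this reaction with a trained classifier, and it reports no path followed from it at a DFT level.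

Now the solution, and you begin with the structures. In the alcohol partner, C3 carries a methyl group, an amino group, the hydroxyl oxygen O1 with H1 on it, and the vinyl carbon C5. In the other partner, C2 sits between a nitrogen and the methylene carbon C7. Compare that with the products. The former H1 is now on C7, and C5 is now on C2. So C7-H1 forms and C2-C5 forms, while O1-H1 breaks and C3-C5 breaks. The bond C3-O1 rises to a double bond, and C7-C2 drops to a single bond.

What shape does the saddle point have? Count the reacting atoms with me: O1, H1, C7, C2, C5, C3, and back to O1. They form a ring of six atoms.

Do the four bonds change evenly in that ring? Take the two bonds to hydrogen: C7-H1 has made 73% of its change in bond order at the transition state, and O1-H1 has made 75% of its change in bond order. And the two bonds between carbons? There C2-C5 has made 35% of its change in bond order, and C3-C5 has made 16% of its change in bond order. How does the hydrogen shift compare with the breaking of the carbon skeleton? At the transition state, C3-C5 is less advanced than O1-H1. As one figure for the evenness, the calculation returns a synchronicity of 0.68 at the transition state.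

Where does the saddle point lie between the two sides? The four forming and breaking bonds have made 50% of their change in bond order on average at the transition state, and this is a central transition state.

How high is the climb, then? The calculation gives a barrier above the separate reactants that comes to 55.2 kcal/mol. What about the balance between the two sides? It comes out as a -39.9 kcal/mol reaction energy. And the way back? For that you have a reverse barrier of 95.2 kcal/mol above the separate products.

Answer: a barrier of 55.2 kcal/mol above the separate reactants at B3LYP-D3/TZVP; a reaction energy of -39.9 kcal/mol at B3LYP-D3/TZVP. A second calculation, at the more reliable ωB97M-V/def2-TZVP//B3LYP-D3(BJ)/def2-SVP and with each molecule at its lowest located minimum, gives this step a forward barrier of 64.6 kcal/mol.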